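What could the forecaster see, and what was hidden from it? It saw the drawn structures: the reactant `CO[C:1](=O)/[N:5]=[C:4](/C)[CH:2]=O`, and the two products `CO[C:1](=O)[CH:2]=O` and `C[C:4]#[N:5]`. It was also told which bonds change, at which level the energy was asked for, and in which medium. It saw no energy, no length and no bond order.

The drawings alone say this. C1 is the carbonyl carbon of the methoxycarbonyl group and is bonded to N5. N5 is doubly bonded to C4, which bears a methyl group and the formyl carbon C2. In the products C1 is bonded to C2, and C4 and N5 make up the cyano group. So C1-C2 forms, while C4-C2 breaks and C1-N5 breaks.

The forecaster reasoned that C1 would slide from N5 across to C2 through one saddle point. It thought that the in-plane lone pair on N5 could take over the bonding to C4 during the shift. The forecaster argued that the oxygen atoms on C1 and C2 should help the migration. It reasoned that the cyclic array and the strong bonds to be cut should still cost energy, and that the barrier should stay below that of a homolytic route. The forecaster judged the products to be comfortable, so it expected a saddle point in the middle of the path. It pictured the new bond as still long there, and it pictured the bond from C1 to N5 as stretched only somewhat beyond its normal length.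

What has to be known first is the geometry. At the start, the optimised structure has C1-N5 at 1.40 Å at the reactant end of the path and C4-C2 at 1.52 Å. At the saddle point the reacting atoms form a ring of four atoms, and the calculation finds C1-C2 at 1.86 Å at the transition state. The forecast of 2.05 Å for C1-C2 came out 0.19 Å too long. How far has C1 come away from nitrogen? The same structure shows C1-N5 at 2.08 Å. On that distance, the forecast of 1.75 Å for C1-N5 came out 0.33 Å too short.

Lengths do not tell how much bonding is left, which calls for bond orders; the charges are IAO charges and the bond orders are of Wiberg's kind, in the IAO basis, at B3LYP-D3(BJ)/def2-SVP. Bond by bond, C1-N5 stands at 74% of its change in bond order at the transition state, and C1-C2 stands at 55% of its change in bond order. For the remaining bond, C4-C2 stands at 27% of its change in bond order. Averaged, the three forming and breaking bonds have made 52% of their change in bond order on average. Where on the path does that put the saddle point? The blind forecast that the transition state would be central holds: the saddle point is central.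

The remaining question is how high the saddle point lies. A convention is needed: unless something else is named, an energy here is an electronic energy at ωB97M-V/def2-TZVP on geometries from B3LYP-D3(BJ)/def2-SVP in the gas phase, and a barrier is counted from the minimum at the reactant end of the path. Between the two ends of the path, the calculation gives a reaction energy in electronic energy between the minima at the two ends of the path at ωB97M-V/def2-TZVP//B3LYP-D3(BJ)/def2-SVP in the gas phase that comes to 3.7 kcal/mol. For the climb itself, the computed result is a barrier in electronic energy above the minimum at the reactant end of the path at ωB97M-V/def2-TZVP//B3LYP-D3(BJ)/def2-SVP in the gas phase that comes to 85.6 kcal/mol. Against that value, the blind forecast of 38.0 kcal/mol for the barrier in electronic energy above the minimum at the reactant end of the path at ωB97M-V/def2-TZVP//B3LYP-D3(BJ)/def2-SVP in the gas phase came out 47.6 kcal/mol too low.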